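What has to happen for this open-chain aldehyde to close into a four-membered ring, and how high is the barrier of that step?

Take the step as drawn: `N/[C:2](O)=[C:9](\N)[CH:4]=[O:7]>>N[C:2]1(O)[O:7][CH:4]=[C:9]1N`. The class of this step gathers steps that start from one molecule, drawn from a public data set and recomputed at one level, in each of which, as here, a carbon-oxygen bond forms, a carbon-carbon single bond becomes a double bond, a carbon-carbon double bond becomes a single bond and a carbon-oxygen double bond becomes a single bond. For the class it counts which bonds change and which of them share an atom, nothing else in the molecule; no member has more than 8 non-hydrogen atoms.

One bond has to be made: C2-O7 forms, between the formyl oxygen and the carbon that carries the hydroxyl group. Three further bonds change their order: C2-C9 drops to a single bond, C9-C4 rises to a double bond and C4-O7 drops to a single bond. In the reactant, C2 carries an amino group and a hydroxyl group and stands in a double bond to C9. C9 carries a second amino group and the formyl carbon C4, which bears one hydrogen and its double bond to O7. As drawn, the two amino groups lie on the same side of the double bond between C2 and C9. The product is a four-membered ring of C2, O7, C4 and C9, with its double bond between C4 and C9. C2 now bears O7, C9, an amino group and a hydroxyl group; O7 links C2 to C4; C4 bears one hydrogen; and C9 bears an amino group.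

Both barriers count from the minimum at the reactant end of the path, at B3LYP-D3(BJ)/def2-SVP in the gas phase, with geometries and harmonic frequencies of that level; in this class one molecule passes through the saddle point. To the electronic barrier is added the change in zero-point energy, the energy that a molecule's vibrations keep even at absolute zero. The electronic barrier of this step, 53.9 kcal/mol, becomes 53.3 kcal/mol with zero-point energy: the correction amounts to -0.6 kcal/mol. 108 of this class's steps give a median correction of -0.9 kcal/mol; their middle four fifths span -1.6 kcal/mol to -0.3 kcal/mol; the step told here lies inside that range. Taking 0.9 kcal/mol off the electronic barrier of each of these steps gave the one with zero-point energy to within 0.7 kcal/mol in at least four cases in five: the margin to keep. For this step the median correction gives 53.0 kcal/mol, the computed barrier 53.3 kcal/mol: a gap of 0.3 kcal/mol, inside the margin.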